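What sits at the reacting atoms in `C[C@@]1(C(F)(F)F)C[C@@H:7]2[N:4]=[N:3][C@@:5]1(C)[N:1]=[N:6]2>>C[C@@]1(C(F)(F)F)C[CH:7]=[N:4][N:3]=[C:5]1C.[N:6]#[N:1]`? C5 bears a methyl group and C7 a hydrogen. The ring carbon next to C5 carries a methyl group and a trifluoromethyl group, and a methylene group links that carbon to C7.

The step drawn here, read from left to right, is a retro-Diels-Alder loss of dinitrogen from the bicyclic adduct of an azine and an alkene.

How is the reactant built? C5 and C7 are its two bridgeheads, and three bridges of two atoms join them. N3 and N4 form one bridge, with a double bond between them. N1 and N6 form a second, also with a double bond. The methylene group and the substituted ring carbon form the third.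

Which bonds change? C5-N1 breaks and N6-C7 breaks. N1 and N6 leave as dinitrogen, `[N:6]#[N:1]`, and N1-N6 rises to a triple bond.

What is new in the remaining molecule, `C[C:5]1=[N:3][N:4]=[CH:7]C[C@@]1(C)C(F)(F)F`? It has one six-membered ring. C5-N3 rises to a double bond, C7-N4 rises to a double bond, and N4-N3 drops to a single bond.

Gas phase, electronic energies, barriers from the reactant at its lowest located minimum; the geometries come from B3LYP-D3(BJ)/def2-SVP. +1.3 kcal/mol: by so much this step's barrier moves from M06-2X/def2-TZVP, 10.7 kcal/mol, to ωB97M-V/def2-TZVP, 12.0 kcal/mol. Its class, 376 steps computed alike, has a median of +1.3 kcal/mol for that change, with eight of ten from +1.2 kcal/mol to +1.5 kcal/mol: this step lies inside that span. Take the barrier at M06-2X/def2-TZVP of a next step computed alike and add the median of its class; the barrier at ωB97M-V/def2-TZVP should lie within 0.2 kcal/mol of that: it held in eight of ten or more of these steps. This step's own barriers, 10.7 kcal/mol at M06-2X/def2-TZVP and 12.0 kcal/mol at ωB97M-V/def2-TZVP, differ by 1.3 kcal/mol; once the median is added the distance is 0.0 kcal/mol (the sum: 12.0 kcal/mol): within the allowance. This step is itself among the 376 steps counted.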